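We begin with what the forecaster could see: the drawn structures, the bonds that change, and the setting of the calculation. It could see no computed energy and no computed length. Let us put the step on the board: `[C@H]1([C@@H](C[C@@H](O1)n1cc(C)c(=O)[nH]c1=O)O)C[N:5](CCCCCC)CCC[CH2:1][Br:4]>>O=c1[nH]c(n([C@H]2C[C@@H](O)[C@@H](C[N+:5]3(CCCCCC)[CH2:1]CCC3)O2)cc1C)=O.[Br-:4]`.

As drawn, the step is a displacement of bromide by an amine of the same chain, which closes a ring.

Reading the drawing, N5 bears three carbon groups: a hexyl chain, a methylene group attached to the oxygen-containing ring, and a four-carbon chain whose terminal carbon, C1, carries Br4. In this step, N5-C1 forms and C1-Br4 breaks. The reactant is neutral. The product has a five-membered ring with a positive charge on its nitrogen, and bromide stands beside it as an anion.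

Now the forecaster's reasoning. The forecaster reasoned that a neutral molecule becoming a cation and anion pair in the gas phase would have to pay for the separation almost entirely through attraction within the pair. The forecaster thought that a good leaving group, a weak C1-Br4 bond and a strong nitrogen nucleophile would lower the barrier. The forecaster judged that closing a five-membered ring would cost little. A sugar hydroxyl group or the ring nitrogen-hydrogen might reach the departing bromide, but that should shave only a little from the barrier. The forecaster reasoned that in the gas phase bromide must depart far before its charge was adequately stabilised. The forecaster pictured a strongly stretched C1-Br4 in the transition structure, with N5-C1 fairly advanced and above its final length.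

Now we turn to the calculation.

The origin of coordinates and energies is the neural network potential OrbMol v2.

Gas-phase electronic energy is meant, counted from the starting minimum.

Let us ask how high the step stands. The calculation finds a 24.1 kcal/mol barrier. The blind guess of 23.0 kcal/mol for the barrier proved 1.1 kcal/mol too low. The step as a whole comes out with a reaction energy of -6.7 kcal/mol, from one end of the path to the other, where the products lie together as an ion pair. The barrier comes from a single initial conformer.

We turn to the two bonds, and here GFN2-xTB gave the Wiberg bond orders. Take the bond to bromine. The optimised structures have C1-Br4 at 1.97 Å at the path's start and C1-Br4 at 2.45 Å at the transition state. The guess of 2.60 Å for C1-Br4 turned out 0.15 Å too long. We also note a C1-Br4 bond order of 0.59.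

For the new bond we write up an N5-C1 bond order of 0.26. Beside it on the board go N5-C1 at 1.54 Å at the path's end and N5-C1 at 2.16 Å in the transition structure. The guess of 2.05 Å for N5-C1 ended up 0.11 Å too short. The potential was fitted to ωB97M-V in def2-TZVPD.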